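Notes on this one, groups on the reacting atoms straight off the drawing: `CC(=O)/[CH:2]=[N+:9](/C)[CH2-:4].N#C[C:7](C#N)=[CH2:1]>>CC(=O)[C@H:2]1[N:9](C)[CH2:4][C:7](C#N)(C#N)[CH2:1]1`. The step drawn here, read from left to right, is a 1,3-dipolar cycloaddition of an azomethine ylide to an alkene.

In the ylide, C2 carries one hydrogen and an acetyl group, with the carbonyl carbon of that group bonded directly to C2. N9 links the two ends of the ylide: it bears a methyl group and the formal plus charge, and it has a double bond to C2. C4 is a methylene end with two hydrogens and the formal minus charge, joined to N9 by a single bond. The alkene has a double bond C1-C7. C1 is a methylene end with two hydrogens, and C7 carries two cyano groups and no hydrogen. Apart from these groups, neither partner has any other substituent.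

Two new carbon-carbon bonds are needed. C2-C1 forms between the acetyl-bearing end of the ylide and the methylene end of the alkene. C4-C7 forms between the methylene end of the ylide and the dicyano carbon. C1-C7 and C2-N9 each drop to a single bond. The acetyl group and both cyano groups stay intact as drawn.

New in the product is a five-membered ring of C2, C1, C7, C4 and N9, with both formal charges gone. C2 is now a stereocentre, drawn as one configuration, with the acetyl group and one hydrogen; C7 is a quaternary ring carbon with both cyano groups; C1 and C4 are ring methylenes; N9 is a neutral ring nitrogen with its methyl group.

Both barriers are electronic energies in the gas phase, counted from the complex of the two partners, on geometries from B3LYP-D3(BJ)/def2-SVP. From the separated molecules this step's barrier at B3LYP-D3(BJ)/def2-SVP reads -11.7 kcal/mol: the minus sign means that the saddle point lies below them; they first bind to a complex 12.7 kcal/mol below them, and from that complex the barriers here are counted. Keep basis-set superposition in mind: with a double-zeta basis, partners that sit close use each other's basis functions, so the complex and the saddle point both come out a few kcal/mol too low relative to the separated molecules. From B3LYP-D3(BJ)/def2-SVP to ωB97M-V/def2-TZVP this step's barrier goes from 1.0 kcal/mol to 1.4 kcal/mol: by +0.4 kcal/mol. The 308 steps of its class computed alike show +1.5 kcal/mol in the median for that change, eight of ten between +0.4 kcal/mol and +2.5 kcal/mol: this step lies at the lower edge of that span. For a next step of this class computed alike: add the class's median to the barrier at B3LYP-D3(BJ)/def2-SVP and allow for 1.1 kcal/mol: in eight of ten or more of these steps the sum lay that near the barrier at ωB97M-V/def2-TZVP. For this step the sum is 2.5 kcal/mol and the barrier at ωB97M-V/def2-TZVP 1.4 kcal/mol: 1.1 kcal/mol apart, within the allowance; with nothing added the two barriers lie 0.4 kcal/mol apart; this step is one of the 308 steps counted.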